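The forecaster thought at once of an acetyl group moving from nitrogen to carbon while a small ring opens. The structures themselves show as much. The reactant `C[C:8](=O)/[N:7]=[c:9]1\[cH:4]c1C` has a three-membered carbon ring with an exocyclic imine at C9, and the imine nitrogen N7 carries the acetyl group through its carbonyl carbon C8. In the product `C[C:8](=O)/[CH:4]=C(/C)[C:9]#[N:7]` the ring is gone, C9 and N7 make up a cyano group, and C8 is attached to C4. Written with labels, the step is `Cc1[cH:4]/[c:9]1=[N:7]\[C:8](C)=O>>C/C(=[CH:4]/[C:8](C)=O)[C:9]#[N:7]`. The bond C8-C4 forms, C8-N7 breaks, and C4-C9 breaks. The reacting atoms C4, C9, N7 and C8 form a ring of four atoms at the transition state.

The forecaster reasoned that the opening of the small unsaturated ring would release a great deal of energy, and that the change from imine to cyano group and the new conjugated enone would add to it. From so strong a driving force it expected a transition state near the reactant side. The ring bond should then be stretched only a little there, and the new carbon-carbon contact should still be long. Against this the forecaster argued that a four-centre acyl shift would be costly in itself. It thought that C4 would be a poor nucleophile until the ring bond had begun to loosen. The forecaster pictured the methyl group as a help to the developing alkene, and it expected the carbonyl group to make C8 more willing to accept a new bond. The barrier was expected to be moderated by these two groups.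

The geometry comes before the energy. In the optimised reactant the ring bond shows a C4-C9 distance of 1.42 Å at the reactant end of the path, and the saddle point has a C4-C9 distance of 2.05 Å at the transition state. On this ring bond, the forecast of 1.85 Å for C4-C9 came out 0.20 Å too short. For the contact between the acetyl carbon and C4, the calculation finds a C8-C4 distance of 2.46 Å. The forecast of 2.20 Å for C8-C4 came out 0.26 Å too short. The third bond of the set, from the acetyl carbon to nitrogen, goes from a C8-N7 distance of 1.41 Å at the reactant end of the path to a C8-N7 distance of 1.75 Å at the transition state.

The height of the saddle point needs a convention: barriers are counted from the minimum at the reactant end of the path; unless something else is named they are given in electronic energy, in the gas phase, at M06-2X/def2-TZVP//B3LYP-D3(BJ)/def2-SVP. The computed path leads over a barrier in electronic energy above the minimum at the reactant end of the path at M06-2X/def2-TZVP//B3LYP-D3(BJ)/def2-SVP in the gas phase that comes to 62.5 kcal/mol. As to that height, the blind forecast of 27.0 kcal/mol for the barrier in electronic energy above the minimum at the reactant end of the path at M06-2X/def2-TZVP//B3LYP-D3(BJ)/def2-SVP in the gas phase came out 35.5 kcal/mol too low. The energy balance of the whole step is a -29.6 kcal/mol reaction energy in electronic energy between the minima at the two ends of the path at M06-2X/def2-TZVP//B3LYP-D3(BJ)/def2-SVP in the gas phase.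

What remains is where the saddle point lies between the two ends. A word on the quantities used: charges are IAO charges and bond orders are Wiberg bond orders in the IAO basis, at B3LYP-D3(BJ)/def2-SVP. Bond by bond, C4-C9 stands at 80% of its change in bond order at the transition state, while C8-N7 stands at 54% of its change in bond order. For the new bond, C8-C4 stands at 22% of its change in bond order. Over the set, on average the three forming and breaking bonds stand at 52% of their change in bond order. Concerning the position, the blind forecast that the transition state would be early does not hold: the saddle point is central.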